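What can a reader of the drawing know, and what can it not know? The forecaster had the structures, the level, the medium and the list of bonds that change. It had no number from the calculation: no energy, no length, no bond order. Everything it could work from stands in one line.

The step as drawn is `C[N+:5](C)([CH2:8][CH:9]=[CH2:7])[CH-:3][c:1]1ncco1>>C[N:5](C)[C@H:3]([CH2:7][CH:9]=[CH2:8])[c:1]1ncco1`.

The step drawn here, read from left to right, is a [2,3]-sigmatropic rearrangement of an allylic sulfonium or ammonium ylide.

Start with what the drawing settles. On the left, C3 carries a formal negative charge and N5 a formal positive charge, and the two atoms are bonded to each other. C3 also holds the oxazole ring through C1. N5 bears two methyl groups and the allyl chain, which runs from C8 through C9 to the terminal carbon C7. On the right, N5 is a neutral amine nitrogen, and the chain hangs from C3 by what was its far end. C7-C3 forms and C8-N5 breaks. C9-C8 rises to a double bond and C7-C9 drops to a single bond. The drawing says which bonds change, and it is silent on the cost and on how far each bond has gone at the top of the climb.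

From here the forecaster had to reason. The forecaster reasoned that the step would destroy a charge-separated species and give a neutral tertiary amine. It reasoned that the reaction should therefore be strongly downhill. The forecaster thought that the charged carbon-nitrogen bond at the ammonium nitrogen would be intrinsically weak, and that C3 would already be well placed next to the allyl group. It reasoned that the oxazole would stabilise the ylide and would raise the barrier somewhat, because charge would have to be pulled out of the ring. The forecaster concluded that the lowering features should outweigh that rise. The forecaster expected an early transition state resembling the reactant because the step should be so exothermic. It expected C7-C3 to be still long at that point and C8-N5 to be stretched only moderately from its normal length.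

Now the energies need a common footing: unless something else is named, an energy here is an enthalpy at ωB97M-V/def2-TZVP on geometries from B3LYP-D3(BJ)/def2-SVP in the gas phase and a barrier is counted from the reactant at its lowest located minimum. What does the whole step release? Between its two ends the calculation finds a reaction energy that comes to -43.1 kcal/mol between the reactant and the product, each at its lowest located minimum, in enthalpy at ωB97M-V/def2-TZVP//B3LYP-D3(BJ)/def2-SVP in the gas phase.

The drawing also leaves the medium open, and that can be tested on the climb. At B3LYP-D3(BJ)/def2-SVP, in electronic energy, the SMD (solvation model based on density) continuum model of acetonitrile in place of the gas phase raises the barrier, counted from the reactant at its lowest located minimum, by 1.3 kcal/mol. At B3LYP-D3(BJ)/def2-SVP, in electronic energy, the SMD (solvation model based on density) continuum model of toluene in place of the gas phase moves the barrier, counted from the reactant at its lowest located minimum, by 0.7 kcal/mol: the two values count as about the same.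

How high is the climb itself, and does the answer hang on one functional? On the geometries optimised at B3LYP-D3(BJ)/def2-SVP, the saddle point's and those of the minima on both sides, the barrier in enthalpy above the reactant at its lowest located minimum in the gas phase comes to 5.7 kcal/mol at B3LYP-D3(BJ)/def2-SVP, 10.3 kcal/mol at M06-2X/6-311+G(d,p), 10.4 kcal/mol at M06-2X/6-31G(d), 10.2 kcal/mol at ωB97X-D/6-311+G(d,p) and 11.2 kcal/mol at ωB97M-V/def2-TZVP. The blind forecast of 15.0 kcal/mol for the barrier in enthalpy above the reactant at its lowest located minimum at ωB97M-V/def2-TZVP//B3LYP-D3(BJ)/def2-SVP in the gas phase came out 3.8 kcal/mol too high.

Next comes the geometry of the saddle point, taking the bond that has to form. The product carries C7-C3 at 1.55 Å at the product end of the path. The optimised saddle point has C7-C3 at 3.12 Å at the transition state. The forecast of 2.30 Å for C7-C3 came out 0.82 Å too short.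

What of the bond that has to break? The reactant holds C8-N5 at 1.56 Å at the reactant end of the path. The saddle point holds C8-N5 at 1.82 Å at the transition state. The forecast of 2.00 Å for C8-N5 came out 0.18 Å too long.

Lengths alone leave open how far each bond has travelled, and that needs a scale. By bond order is meant the Wiberg bond order in the IAO basis, by charge the IAO charge, at B3LYP-D3(BJ)/def2-SVP. The saddle point carries a C7-C3 bond order of 0.07 at the transition state and a C8-N5 bond order of 0.61. The allyl chain there has a C9-C8 bond order of 1.17 and a C7-C9 bond order of 1.81. Set against both ends of the path, C7-C3 has made 7% of its change in bond order, and C8-N5 has made 30% of its change in bond order. As for the sequence, along the path C7-C3 lags behind C8-N5. Along the path the bonds change in one stage. On average the two forming and breaking bonds stand at 18% of their change in bond order at the transition state. The blind forecast that the transition state would be early holds: the transition state is early.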